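The bonds to be made and broken are read off the labelled atoms of `O=C[C@]1(Br)C[C@H:1]2[CH:9]=[CH:2][C@@H:3]1[C:8](=O)[O:7]2>>O=[C:8]=[O:7].O=C[C@]1(Br)C[CH:1]=[CH:9][CH:2]=[CH:3]1`. The step drawn here, read from left to right, is a retro-Diels-Alder loss of carbon dioxide from the bicyclic adduct of a 2-pyrone and an alkene. C3-C8 and C1-O7 are the two bonds that break, and no bond forms between atoms that were apart. The reactant is a bicycle with C1 and C3 as its bridgeheads, and three two-atom bridges join them: C9 and C2, linked by a double bond; O7 and C8; and a methylene carbon linked to the carbon that carries bromine and the formyl group. C1 holds a hydrogen and the ester oxygen O7, with the methylene carbon as its neighbour. C3 holds a hydrogen and the carbonyl carbon C8, with the carbon bearing bromine as its neighbour. C8 also carries a doubly bonded oxygen; O7-C8 rises to a double bond, and these three atoms leave as carbon dioxide. In the six-membered carbon ring of the other product, C2-C9 drops to a single bond, C3-C2 rises to a double bond and C9-C1 rises to a double bond. The structures are the gas-phase ones throughout, and a solvent model is laid on them in single-point calculations; as its zero a barrier has the reactant at its lowest located minimum; every barrier here is an electronic energy at B3LYP-D3(BJ)/def2-SVP. For this step a barrier of 30.0 kcal/mol in the gas phase stands beside one of 27.9 kcal/mol in a conductor-like polarizable continuum model of acetonitrile, a shift of -2.1 kcal/mol with the change of medium. In the class as counted, 400 steps, the shift of the barrier has -1.8 kcal/mol as its median and -2.4 kcal/mol to -0.8 kcal/mol as the span of eight in ten; this step belongs to those counted and lies within that span. With a further step of the class in view, the class's rule gives that step's barrier in the conductor-like model of acetonitrile as the one in the gas phase less 1.8 kcal/mol, plus or minus 1.0 kcal/mol (so far does the span reach from its median); the margin speaks of the shift alone and leaves open whether the continuum model is right; at 1.0 kcal/mol the margin is over half of the median's 1.8 kcal/mol: the rule says which way the barrier shifts rather than how far. This step's barrier by the rule is 30.0 kcal/mol less 1.8 kcal/mol, which is 28.2 kcal/mol; the barrier computed in the conductor-like model of acetonitrile is 27.9 kcal/mol, a distance of 0.3 kcal/mol, inside the margin; with nothing taken off the gap would be 2.1 kcal/mol. On the same geometries the more reliable ωB97M-V/def2-TZVP gives this step a gas-phase barrier of 37.1 kcal/mol.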